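At the reactant end of the path no bond has started to change, and two separate molecules are present: `[CH:9]#[N+:5][CH2-:4]` and `C/[CH:2]=[CH:6]/Sc1ccccc1`. The product drawn from them is `C[C@@H:2]1[CH:9]=[N:5][CH2:4][C@H:6]1Sc1ccccc1`. The step drawn here, read from left to right, is a 1,3-dipolar cycloaddition of a nitrile ylide to an alkene. The nitrile ylide is a chain of three heavy atoms, C9, N5 and C4. C9 carries one hydrogen and is joined to N5 by a triple bond. N5 bears the formal positive charge. C4 is a methylene end that bears the formal negative charge, and a single bond joins it to N5. The alkene has its double bond between C2 and C6. C2 carries one hydrogen and a methyl group. C6 carries one hydrogen and a sulfur atom, and that sulfur bears a phenyl ring. Two bonds form. C9-C2 is a new bond: it joins the hydrogen-bearing end of the nitrile ylide to the methyl-bearing carbon of the alkene. C4-C6 is the other new bond: it joins the methylene end to the sulfur-bearing carbon. No bond is drawn as breaking. C2-C6 drops to a single bond. In the product N5 stands between C9, to which it is double-bonded, and C4, to which it is single-bonded. The formal charges on N5 and C4 are absent from the drawn product, which is neutral. The product holds a five-membered ring of four carbons and one nitrogen. Read round that ring, the atoms run C2, C9, N5, C4, C6 and back to C2. The methyl group stays on C2, now next to C9, and the sulfur stays on C6, now next to C4. C2 and C6 each carry four different groups in the product and are drawn with a defined configuration, while C9 keeps its hydrogen and C4 its two hydrogens. The phenyl ring and the carbon-sulfur bond are the same on both sides of the arrow. How far a bond has come means the share that it has made of its change in Wiberg bond order between the path's two ends; energies are electronic, at B3LYP-D3(BJ)/def2-SVP, in the gas phase, counted from the complex of the two partners. This step's barrier is 9.6 kcal/mol and its reaction energy -62.3 kcal/mol. At the saddle point C9-C2 measures 2.32 Å (bond order 0.27) and C4-C6 measures 2.56 Å (bond order 0.22). 24%: so far, on the mean, the two forming bonds have come at the saddle point; over 166 steps of the class, computed alike, the median is 23%, and the middle eight tenths run from 17% to 27%: this step lies inside that span. Of these steps the half with a reaction energy of -61.9 kcal/mol or under has its saddle points at a median of 22%, the other half at 24%: in this class the bonds have come less far at the saddle points of the more downhill steps; this step is of the more downhill half. Three classes computed alike, in the order of their median reaction energies, each with that median and with the median of how far the bonds have come at its saddle points: this step's class, 166 steps: -61.9 kcal/mol, 23%; a retro-Diels-Alder loss of an alkene from a bicyclooctadiene to an arene, 43 steps: -10.3 kcal/mol, 50%; a loss of carbon dioxide from a 1,3,4-oxathiazol-2-one to a nitrile sulfide, 44 steps: +8.6 kcal/mol, 62%. Eight of ten or more of the steps of this step's class keep within 6 points of its median; allow for as much on a next step of the class; less far the more downhill that next step is. For steps of this kind the more reliable ωB97M-V/def2-TZVP puts the reaction energy about 8 kcal/mol lower than B3LYP-D3(BJ)/def2-SVP does, which would make it about -70 kcal/mol for this step. At ωB97M-V/def2-TZVP the median reaction energy for this step's class would be about -70 kcal/mol in place of -61.9 kcal/mol. At ωB97M-V/def2-TZVP the median reaction energy for the loss of carbon dioxide from a 1,3,4-oxathiazol-2-one to a nitrile sulfide would be about +18 kcal/mol in place of +8.6 kcal/mol.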